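How high is the barrier for this imine to lose methane, and what does its transition state look like?

Let us take that slowly and begin with what the forecaster could see, and what it could not. The forecaster saw the structures, the bonds that change, the level and the medium, and it saw no number from the calculation. You can see the same drawing: `C[CH2:5]/[N:7]=[CH:9]\[CH3:1]>>C[CH:5]=[N+:7]=[CH-:9].[CH4:1]`. Read it atom by atom. N7 is double-bonded to C9, and C9 carries the methyl carbon C1. On its other side N7 is bonded to C5, which bears H5 and a further methyl group. C1-C9 breaks, C5-H5 breaks and C1-H5 forms, so the methyl carbon leaves as methane, `C`. C5-N7 rises to a double bond in the remaining fragment, `[CH-]=[N+]=CC`.

Now follow the forecaster's reasoning. The forecaster reasoned that nothing in the molecule would help to delocalize the charges of that fragment. The forecaster thought that C1 would depart only by capturing H5. It expected poor orbital alignment for this transfer of hydrogen between two carbons. The forecaster argued that the strong carbon-carbon bond would have to be largely broken before the incipient bond to hydrogen could compensate. It reasoned that the products would lie high above the reactant. The forecaster concluded that the transition state should be late, with C1 already away from C9 and C1-H5 close to formed. It guessed one value for the barrier and one length each for C1-C9 and C1-H5.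

Now we can turn to the calculation, taking one question at a time. What follows is electronic energy at ωB97M-V/def2-TZVP on geometries from B3LYP-D3(BJ)/def2-SVP in the gas phase wherever nothing else is named, with each barrier counted from the minimum at the reactant end of the path. We begin with the shape of the path and its height. The path has a single stage, and it carries a barrier of 93.3 kcal/mol in electronic energy above the minimum at the reactant end of the path at ωB97M-V/def2-TZVP//B3LYP-D3(BJ)/def2-SVP in the gas phase. The blind forecast of 88.0 kcal/mol for the barrier in electronic energy above the minimum at the reactant end of the path at ωB97M-V/def2-TZVP//B3LYP-D3(BJ)/def2-SVP in the gas phase came out 5.3 kcal/mol too low. For the step as a whole, the calculation gives a reaction energy of 46.3 kcal/mol in electronic energy between the minima at the two ends of the path at ωB97M-V/def2-TZVP//B3LYP-D3(BJ)/def2-SVP in the gas phase.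

Next, look at the saddle point itself, which has a single imaginary frequency of 1405i cm-1. Now the motion in it. C1-H5 makes up 53% of the stretching of the three forming and breaking bonds in the imaginary mode, and C5-H5 makes up 47% of the stretching of the three forming and breaking bonds in the imaginary mode. C1-C9 makes up 0% of the stretching of the three forming and breaking bonds in the imaginary mode.

Then come the lengths, bond by bond. For the bond that forms, the optimised structures have C1-H5 at 1.10 Å at the product end of the path and C1-H5 at 1.43 Å at the transition state. The forecast of 1.45 Å for C1-H5 came out 0.02 Å too long, which counts as a hit. The carbon-carbon bond that breaks shows C1-C9 at 1.51 Å at the reactant end of the path and C1-C9 at 2.45 Å at the transition state. The forecast of 2.30 Å for C1-C9 came out 0.15 Å too short, which counts as a hit. The bond that gives up H5 shows C5-H5 at 1.11 Å at the reactant end of the path and C5-H5 at 1.35 Å at the transition state.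

What remains is how far each bond has come, and how the charges stand on the carbons involved. By bond order is meant the Wiberg bond order in the IAO basis, by charge the IAO charge, at B3LYP-D3(BJ)/def2-SVP. The imine carbon shows a charge of 0.03 e on C9 at the reactant end of the path and a charge of -0.09 e on C9 at the transition state. The methyl carbon shows a charge of -0.42 e on C1 at the reactant end of the path and a charge of -0.53 e on C1 at the transition state. At the saddle point we find a C1-H5 bond order of 0.48, a C1-C9 bond order of 0.36 and a C5-H5 bond order of 0.49. Beside these stands a C5-N7 bond order of 1.17. The bond order of C5-H5 at the transition state, 0.49, is larger than that of C1-C9, 0.36. Expressed as progress, C1-H5 has covered 48% of the way to its product bond order at the transition state. C1-C9 has covered 66% of the way to its product bond order. C5-H5 has covered 48% of the way to its product bond order. On average the three forming and breaking bonds stand at 54% of their change in bond order, with a synchronicity of 0.89 at the transition state. The blind forecast that the transition state would be late does not hold: this is a central transition state.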